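`Cl/[CH:8]=[CH:2]\[CH:1]=[CH2:3].O=C(C(F)(F)F)[CH:6]=[CH2:9]`

I start with the drawing. The diene `[CH2:3]=[CH:1]/[CH:2]=[CH:8]\Cl` ends in a methylene carbon, C3, at one terminus and in C8, which bears the chlorine, at the other. The alkene partner has a methylene end, C9, and C6, which bears the group that varies. In one member that partner is `[CH2:9]=[CH:6]C(=O)C(F)(F)F`, with a trifluoroacetyl group on C6. In the other it is `[CH2:9]=[CH:6]C(=O)OC`, with a methoxycarbonyl group on C6. The diene stays the same. The change sits on C6 itself, an atom that gains a bond. Two bonds form, C3-C6 and C8-C9.

What should that change do? The forecaster thought that donation from the diene into the alkene's empty orbital would govern the reaction. It reasoned that the methoxy oxygen would give density back to the carbonyl and blunt its pull on the alkene. It reasoned that the trifluoromethyl group would drain the carbonyl and make the alkene a much better acceptor. The forecaster expected the trifluoroacetyl member to have the lower barrier, by a gap that would reflect that jump in acceptor strength.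

Unless something else is named, an energy here is an electronic energy at ωB97M-V/def2-TZVP on geometries from B3LYP-D3(BJ)/def2-SVP in the gas phase, and a barrier is counted from the separated molecules. The blind forecast that the trifluoroacetyl member would have the lower barrier holds: the barrier in electronic energy above the separated molecules at ωB97M-V/def2-TZVP//B3LYP-D3(BJ)/def2-SVP in the gas phase for the methoxycarbonyl member, 22.4 kcal/mol, is higher than that for the trifluoroacetyl member, 18.5 kcal/mol. On the size of the gap, the blind forecast of 4.0 kcal/mol for the gap by which the trifluoroacetyl member would lie below the other, both barriers taken in electronic energy above the separated molecules at ωB97M-V/def2-TZVP//B3LYP-D3(BJ)/def2-SVP in the gas phase, came out 0.1 kcal/mol too large, which counts as a hit. Taken from one member to the other, the barrier in electronic energy above the separated molecules at ωB97M-V/def2-TZVP//B3LYP-D3(BJ)/def2-SVP in the gas phase of the trifluoroacetyl member lies 3.9 kcal/mol below that of the methoxycarbonyl member.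

I now open each transition state. The bond orders are of Wiberg's kind, in the IAO basis and the charges are IAO charges, at B3LYP-D3(BJ)/def2-SVP. The varied group stands on C6. The bond to ask about now is C3-C6. The share of its change in bond order that C3-C6 has made at the transition state of the methoxycarbonyl member, 28%, is larger than that at the transition state of the trifluoroacetyl member, 21%. I turn to C8-C9, which joins the chlorine-bearing carbon to the methylene end of the alkene. The share of its change in bond order that C8-C9 has made at the transition state of the methoxycarbonyl member, 41%, is smaller than that at the transition state of the trifluoroacetyl member, 47%. I set the two bonds of the trifluoroacetyl member side by side. At the transition state of the trifluoroacetyl member, C8-C9 is further along than C3-C6. Where do the two members stand on the path? The transition state is early in both members.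

I check the four carbons that gain bonds. The two members are about the same in the charge on C3, the charge on C8, the charge on C6 and the charge on C9, all at the transition state. Where does the step end? The reaction energy in electronic energy between the separate, relaxed molecules of the two sides at ωB97M-V/def2-TZVP//B3LYP-D3(BJ)/def2-SVP in the gas phase for the methoxycarbonyl member, -48.1 kcal/mol, and that for the trifluoroacetyl member, -47.8 kcal/mol, are about the same. One comparison remains. The barrier in electronic energy above the separated molecules at B3LYP-D3(BJ)/def2-SVP in the gas phase for the methoxycarbonyl member, 15.2 kcal/mol, is higher than that for the trifluoroacetyl member, 10.5 kcal/mol.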